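Which bonds have to be made and which have to be broken in `CC[C:4](C)=[N+:2]=[N-:6].CC[C:8]#[CH:7]>>CC[C@@:4]1(C)[N:2]=[N:6][C:8](CC)=[CH:7]1`?

As drawn, from left to right, this step is a 1,3-dipolar cycloaddition of a diazo compound to an alkyne.

Begin with the bonds themselves. Two bonds form, C4-C7 and N6-C8, and each joins an atom of one molecule to an atom of the other. No bond breaks outright; the remaining changes are changes of order. C4-N2 drops to a single bond, and C7-C8 drops to a double bond. N2 and N6 are joined by a double bond as drawn on both sides of the arrow.

Now the molecules that carry these atoms. The diazo compound is `CC[C:4](C)=[N+:2]=[N-:6]`. Its C4 bears a methyl group and an ethyl group and has no hydrogen. C4 is double-bonded to N2, which has the positive formal charge, and N2 is double-bonded to the end atom N6, which has the negative formal charge. The alkyne is `[CH:7]#[C:8]CC`: C7 bears one hydrogen, C8 bears an ethyl group, and a triple bond joins the two.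

The pairing as drawn puts the carbon C4 with the hydrogen-bearing C7, and the end nitrogen N6 with the ethyl-bearing C8. At the saddle point the reacting atoms C4, N2, N6, C8 and C7 form a ring of five atoms.

The product `CC[C:8]1=[CH:7][C@@:4](C)(CC)[N:2]=[N:6]1` has a new ring of five atoms, closed by C4-C7 and N6-C8. C4 now bears four single bonds, to the methyl group, the ethyl group, N2 and C7, and is a stereocentre. C7 bears its hydrogen, C8 bears its ethyl group and N6, and N2 and N6 have no formal charge.

Gas phase, electronic energies, barriers from the separated molecules; the geometries come from B3LYP-D3(BJ)/def2-SVP.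

From B3LYP/def2-SVP to B3LYP-D3(BJ)/def2-SVP this step's barrier goes from 15.8 kcal/mol to 8.9 kcal/mol: by -6.9 kcal/mol.

Over 226 steps of the class, computed alike, that change has a median of -7.9 kcal/mol; its middle eight tenths run from -9.7 kcal/mol to -6.2 kcal/mol: this step lies inside that span.

Add the class's median to a barrier at B3LYP/def2-SVP: in eight of ten or more of these steps the sum lay within 1.8 kcal/mol of the barrier at B3LYP-D3(BJ)/def2-SVP; on a next step of the class allow for as much.

Tried on this step: 7.9 kcal/mol expected, 8.9 kcal/mol found at B3LYP-D3(BJ)/def2-SVP: off by 1.0 kcal/mol, inside the allowance.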